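Question: what changes at the atoms in `[CH:9]#[N+:8][S-:7].C/[CH:2]=[N:5]/C>>C[C@@H:2]1[CH:9]=[N:8][S:7][N:5]1C`, and what does the calculation give for this step? C2 of `C/[CH:2]=[N:5]/C` carries a methyl group and one hydrogen, N5 carries a methyl group, and C9 of `[CH:9]#[N+:8][S-:7]` carries one hydrogen. As drawn, from left to right, this step is a 1,3-dipolar cycloaddition of a nitrile sulfide to an imine. This way round is one of two ways in which these two partners could add; calculation alone does not settle which way such partners take in an experiment. On the left, `[CH:9]#[N+:8][S-:7]` is a chain of three heavy atoms, C9, N8 and S7, with a triple bond C9-N8, a formal positive charge on N8 and a formal negative charge on S7. Its partner holds a double bond C2-N5. The product `C[C@@H:2]1[CH:9]=[N:8][S:7][N:5]1C` is one neutral molecule with a five-membered ring of two carbons, two nitrogens and one sulfur. On the product side, C9-C2 and S7-N5 are new bonds. C2-N5 drops to a single bond, and C9-N8 is drawn double. No bond between two atoms is gone. N8 and S7 carry no formal charge in the product, and C2 is drawn with a defined configuration, bearing C9, N5, a methyl group and one hydrogen. Reaction energies are differences between the separate, relaxed molecules of the two sides; both levels are run on one set of geometries, from B3LYP-D3(BJ)/def2-SVP; electronic energies in the gas phase are used throughout. From B3LYP-D3(BJ)/def2-SVP to ωB97M-V/def2-TZVP this step's reaction energy goes from -29.3 kcal/mol to -38.0 kcal/mol: the reaction energy shifts by -8.7 kcal/mol. In this class, with 69 steps counted, the same change of level shifts the reaction energy by -5.4 kcal/mol in the median, by -6.8 kcal/mol to -4.4 kcal/mol in eight of ten; this step, not one of those counted, lies under that span. Given a further step of the class, take 5.4 kcal/mol off its reaction energy at B3LYP-D3(BJ)/def2-SVP to estimate the one at ωB97M-V/def2-TZVP, with a margin of 1.4 kcal/mol, that span's farthest reach from its median; that margin is on the change of level alone. For this step the rule yields -29.3 kcal/mol less 5.4 kcal/mol, that is -34.7 kcal/mol, against -38.0 kcal/mol at ωB97M-V/def2-TZVP; the difference, 3.3 kcal/mol, is outside the margin.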